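`C[C:4]1=[CH:3][C@H:7](c2ccc(C(F)(F)F)cc2)[O:6]1`

O6-C7 breaks, O6-C4 rises to a double bond, C3-C7 rises to a double bond, and C4-C3 drops to a single bond. That is the whole step: one ring bond lost, three others changing order, and nothing entering or leaving, so reactant and product are isomers. Labelled, the reaction reads `C[C:4]1=[CH:3][C@H:7](c2ccc(C(F)(F)F)cc2)[O:6]1>>C[C:4](/[CH:3]=[CH:7]/c1ccc(C(F)(F)F)cc1)=[O:6]`.

Start with the reactant, `C[C:4]1=[CH:3][C@H:7](c2ccc(C(F)(F)F)cc2)[O:6]1`. Its small ring has four atoms, three carbons and one oxygen, and holds one carbon-carbon double bond.

Going round that ring atom by atom: O6 is the ring oxygen, joined to C4 and to C7. C4 is an alkene carbon and carries the methyl group. C3, its partner in the ring double bond, carries one hydrogen and no other substituent. C7 is the saturated ring carbon, joined to C3 and O6, and it carries one hydrogen and the aryl group. That aryl group is a phenyl ring with a trifluoromethyl group para to the point of attachment. C7 is also the one stereocentre in the molecule, and the drawing fixes its configuration.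

Now the product, `C[C:4](=[O:6])/[CH:3]=[CH:7]/c1ccc(C(F)(F)F)cc1`. It is an open chain with no small ring left, a methyl ketone carrying an alkene on its other side. O6 is the carbonyl oxygen, on C4. The methyl group stays on C4. C3 keeps its hydrogen and sits between C4 and C7. C7 keeps its hydrogen and the aryl group, with the trifluoromethyl group still para on the phenyl ring. C7 is no longer a stereocentre: the stereo information of the product lies in the alkene, drawn trans, with the aryl group on one end and the ketone carbon on the other.

54 reactions that we have computed ourselves make up a card of this reaction's class: each, as drawn, a four-electron ring opening of a 2H-oxete, each with a path that joins its two ends; all of them are computed here along the path that forms the new stereogenic double bond in the (E) form, start from a 2H-oxete with two groups, one of them a methyl group, and have 10 to 16 non-hydrogen atoms in all. A barrier counts from the minimum at the reactant end of the path; all energies are electronic, at ωB97M-V/def2-TZVP//B3LYP-D3(BJ)/def2-SVP in the gas phase. From 18.9 kcal/mol to 26.8 kcal/mol run the middle eight tenths of the card's barriers; the median of all is 24.9 kcal/mol. The card's test on itself: each member is left out in turn and given the median of the others; the mean absolute error is 2.8 kcal/mol, and 56% of the estimates lie within two kcal/mol. The card's estimate for this reaction, made without it, comes to 24.9 kcal/mol. The calculation gives a barrier of 22.7 kcal/mol. Among the card's barriers this one lies inside the span that holds eight of ten. The estimate missed by 2.2 kcal/mol, too high; that is smaller than the card's mean error of 2.8 kcal/mol. At the saddle point, for O6-C7 the card's middle eight tenths run from 1.96 Å to 2.07 Å, the card's estimate is 1.98 Å, the calculated length 1.97 Å. By how far its bonds have changed, this is a central transition state.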